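Look at `C[Si](C)(C)O[C:2]1=[CH:9][CH2:5]O[CH2:1]1>>C[Si](C)(C)O[c:2]1[cH:9][cH:5]o[cH:1]1.[H][H]` and start with what sits around the reacting atoms. C1 and C5 are both joined to the ring oxygen, with H1 on C1 and H5 on C5. C1 stands next to C2, which carries the trimethylsilyloxy group, and C5 stands next to C9, which bears one hydrogen. Which bonds must change? The H5-C5 and C1-H1 bonds break, H5-H1 forms, C5-C9 and C2-C1 rise to double bonds, and C9-C2 drops to a single bond. As drawn, from left to right, this step is a loss of dihydrogen from a five-membered ring (a 1,4-elimination across the ring).

What would you expect from the structures alone? The forecaster reasoned that two strong carbon-hydrogen bonds had to break with partial compensation from the forming bond between the hydrogens. It reasoned that the furan ring would still be incomplete at the transition state. The forecaster judged the trimethylsilyloxy group a spectator with a small lowering effect on the climb. The forecaster expected the step to end uphill in electronic energy. It reasoned that one new bond between the hydrogens and the new furan ring would not repay two lost carbon-hydrogen bonds. It also reasoned that a five-membered oxygen ring would gain less from this change than a six-membered carbocycle.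

So how high is the climb? What follows is electronic energy at ωB97M-V/def2-TZVP on geometries from B3LYP-D3(BJ)/def2-SVP in the gas phase wherever nothing else is named, with each barrier counted from the reactant at its lowest located minimum. Here the calculation gives a 56.0 kcal/mol barrier in electronic energy above the reactant at its lowest located minimum at ωB97M-V/def2-TZVP//B3LYP-D3(BJ)/def2-SVP in the gas phase. The blind forecast of 52.0 kcal/mol for the barrier in electronic energy above the reactant at its lowest located minimum at ωB97M-V/def2-TZVP//B3LYP-D3(BJ)/def2-SVP in the gas phase lies 4.0 kcal/mol under the calculated value.

What separates the two ends of the step? There you meet a reaction energy of 19.0 kcal/mol in electronic energy between the separate, relaxed molecules of the two sides at ωB97M-V/def2-TZVP//B3LYP-D3(BJ)/def2-SVP in the gas phase. The blind forecast of 15.0 kcal/mol for the reaction energy in electronic energy between the separate, relaxed molecules of the two sides at ωB97M-V/def2-TZVP//B3LYP-D3(BJ)/def2-SVP in the gas phase lies 4.0 kcal/mol under the calculated value.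

Now, from where do you count? Start at the minimum at the reactant end of the path and you have a 56.0 kcal/mol barrier in electronic energy above the minimum at the reactant end of the path at ωB97M-V/def2-TZVP//B3LYP-D3(BJ)/def2-SVP in the gas phase.

Next, hold the geometries and vary the method. The barrier in electronic energy above the reactant at its lowest located minimum in the gas phase, always with the saddle point and the minima on both sides as optimised at B3LYP-D3(BJ)/def2-SVP, comes to 52.8 kcal/mol at B3LYP-D3(BJ)/def2-SVP, 56.1 kcal/mol at B3LYP-D3(BJ)/6-31G(d), 52.9 kcal/mol at PBE0-D3(BJ)/def2-TZVP, 57.4 kcal/mol at ωB97X-D/def2-TZVP and 56.0 kcal/mol at ωB97M-V/def2-TZVP. Take the shifts one at a time. In electronic energy in the gas phase, the change from B3LYP-D3(BJ)/def2-SVP to B3LYP-D3(BJ)/6-31G(d)//B3LYP-D3(BJ)/def2-SVP raises the barrier, counted from the reactant at its lowest located minimum, by 3.2 kcal/mol. Next, in electronic energy in the gas phase, the change from B3LYP-D3(BJ)/def2-SVP to PBE0-D3(BJ)/def2-TZVP//B3LYP-D3(BJ)/def2-SVP moves the barrier, counted from the reactant at its lowest located minimum, by 0.1 kcal/mol, which counts as about the same. And third, in electronic energy in the gas phase, the change from B3LYP-D3(BJ)/def2-SVP to ωB97X-D/def2-TZVP//B3LYP-D3(BJ)/def2-SVP raises the barrier, counted from the reactant at its lowest located minimum, by 4.6 kcal/mol.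

Last comes the surrounding continuum. What does a polar medium do to the count? Going from the gas phase to a conductor-like polarizable continuum model of acetonitrile at B3LYP-D3(BJ)/def2-SVP, in electronic energy, moves the barrier, counted from the reactant at its lowest located minimum, by 0.1 kcal/mol, which counts as about the same, and going from the gas phase to the SMD (solvation model based on density) continuum model of acetonitrile at B3LYP-D3(BJ)/def2-SVP, in electronic energy, moves the barrier, counted from the reactant at its lowest located minimum, by 0.1 kcal/mol, which counts as about the same. And toluene? Going from the gas phase to a conductor-like polarizable continuum model of toluene at B3LYP-D3(BJ)/def2-SVP, in electronic energy, moves the barrier, counted from the reactant at its lowest located minimum, by 0.1 kcal/mol, which counts as about the same, and going from the gas phase to the SMD (solvation model based on density) continuum model of toluene at B3LYP-D3(BJ)/def2-SVP, in electronic energy, moves the barrier, counted from the reactant at its lowest located minimum, by 0.2 kcal/mol, which counts as about the same.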